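`COC(=O)[N:5]=[N+:1]=[N-:6].C[C:4](C1OCCO1)=[CH2:2]`

Study notes, azide plus alkene. The ring to keep in view has five atoms, N5, N1, N6, C2 and C4, and the step as drawn is `COC(=O)[N:5]=[N+:1]=[N-:6].C[C:4](C1OCCO1)=[CH2:2]>>COC(=O)[N:5]1[N:1]=[N:6][CH2:2][C@:4]1(C)C1OCCO1`. As drawn, from left to right, this step is a 1,3-dipolar cycloaddition of an azide to an alkene.

Start with the azide, `COC(=O)[N:5]=[N+:1]=[N-:6]`. Its three nitrogens form a chain: N5 carries the ester group, with its carbonyl and its methoxy end, N1 sits in the middle with the formal plus charge, and N6 is the terminal nitrogen with the formal minus charge. Now the alkene, `[CH2:2]=[C:4](C)C1OCCO1`. C2 is the bare methylene end of the double bond. C4 is the other end, and it carries a methyl group and the cyclic acetal, whose ring carbon has two oxygens and one hydrogen on it.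

Reading across the arrow, two bonds form: N5-C4 and N6-C2. The ester nitrogen gets tied to the substituted alkene carbon, and the terminal nitrogen goes to the methylene end. C4-C2 drops to a single bond, and N5-N1 drops to a single bond as well. In the drawn ring N1 and N6 are joined by a double bond. Every atom of the ring stays joined to its old neighbours, and C4 is a stereocentre as drawn.

Two conventions for these notes. Unless the sentence names something else, read every energy as electronic energy at B3LYP-D3(BJ)/def2-SVP in the gas phase and every barrier as measured from the complex of the two partners. By bond order is meant the Wiberg bond order in the IAO basis.

The drawing leaves open where the saddle point sits, how high it is, and what the two new bonds look like on the way. Along the path the bonds change in one stage.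

Where does the transition state lie? 41% of the stretch of the path in which the bonds change lies before the transition state. And how does it rate, early or late? Early or late is judged here by the bond orders: on average the two forming bonds have come 32% of their way at the transition state (early under 40%, late over 60%), which makes it early; the place on the way, in per cent of the stretch, is a second measure. How high is it? The calculation gives an 18.9 kcal/mol barrier at B3LYP-D3(BJ)/def2-SVP in the gas phase, in electronic energy, above the complex of the two partners. Right beside it stands a 23.6 kcal/mol barrier at ωB97M-V/def2-TZVP//B3LYP-D3(BJ)/def2-SVP in the gas phase, in electronic energy, above the complex of the two partners.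

Turning to N5-C4 and N6-C2, once 51% of the stretch of the path in which the bonds change lies behind, the electronic energy at B3LYP-D3(BJ)/def2-SVP in the gas phase has come to 17.9 kcal/mol above the complex of the two partners; N5-C4 measures 2.14 Å (bond order 0.35), N6-C2 measures 1.99 Å (0.51). Staying with N5-C4 and N6-C2, once 100% of that stretch lies behind, the energy has come to -12.9 kcal/mol; N5-C4 measures 1.63 Å (bond order 0.86), N6-C2 measures 1.49 Å (0.98).

At 100% of that stretch the path is not yet at its end: the energy there lies 12.3 kcal/mol above the minimum at the product end of the path. The whole step comes to a -25.2 kcal/mol reaction energy at B3LYP-D3(BJ)/def2-SVP in the gas phase, in electronic energy, between the minima at the two ends of the path.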